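Which bonds have to be made and broken in `CC(C)[CH2:2][C:9]1([N+:7](=[O:3])[O-:1])CCC1>>CC(C)[CH:2]=[C:9]1CCC1.[N:7](=[O:3])[OH:1]`, and what does each side of the step hold?

The step drawn here, read from left to right, is a five-centre loss of nitrous acid from a nitroalkane.

One bond has to be made, H2-O1, and two have to be broken, H2-C2 and C9-N7. The reactant side holds a single molecule, `CC(C)[CH2:2][C:9]1([N+:7](=[O:3])[O-:1])CCC1`. It is a cyclobutane, and its ring carbon C9 bears the nitro group through N7 and an isobutyl chain through the methylene carbon C2. C9 carries no hydrogen, while C2 carries two, of which H2 is one, and an isopropyl group. O1 is one of the two oxygens on N7. As drawn, O1 bears the formal negative charge and N7 the formal positive charge.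

The product side holds two molecules. One is the alkene `CC(C)[CH:2]=[C:9]1CCC1`, in which C2-C9 rises to a double bond. C9 is a member of the four-membered ring, and C2 stands outside it, so this double bond has one end in the ring. C2 now carries a single hydrogen. The other molecule is nitrous acid, `[O:3]=[N:7][OH:1]`, in which the former H2 sits on O1. N7 and O1 are drawn there with no formal charge.

Everything here is at B3LYP-D3(BJ)/def2-SVP in the gas phase, the geometries and harmonic frequencies too; in this class one molecule becomes two; each reaction energy is the difference between the separate, relaxed molecules of the two sides: what the product side has, less what the reactant side has; free energies are for ideal gases at 298.15 K, each species at 1 atm; the entropy term of a correction is minus that temperature times the change of entropy, so a loss of entropy gives it a plus sign.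

A correction of -18.1 kcal/mol leads from this step's reaction energy of 29.3 kcal/mol in electronic energy to 11.2 kcal/mol in free energy.

By itself the entropy term is -14.5 kcal/mol: each of the two products has translation and rotation of its own, where the one reactant had a single share; the remaining -3.6 kcal/mol of the correction comes from zero-point energy and thermal enthalpy.

Class aside, over 8,900 computed steps in which one molecule becomes two, none larger than 27 non-hydrogen atoms, the corrections have their median at -15.2 kcal/mol; -17.1 kcal/mol to -13.4 kcal/mol holds four in five; where no class is known, the rule by the count of molecules serves: take 15.2 kcal/mol off the electronic reaction energy and keep a margin of 1.9 kcal/mol. That margin comes from the steps counted, most of which lose a small molecule, and does not hold for every class: many steps that split a molecule take off about 18 kcal/mol.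

In this class by itself 94 steps are counted: a median correction of -16.6 kcal/mol, with four in five from -17.7 kcal/mol to -15.7 kcal/mol; this step lies under that range.

The class's own rule puts the reaction energy in free energy of a further step of the class at its electronic reaction energy less 16.6 kcal/mol, margin 1.1 kcal/mol (how far that range reaches from its median: at least four in five of the counted steps stay within that margin); neither margin says how accurate a reaction energy is at this level: each measures the spread of the correction.

For this step the estimate by the count of molecules is 14.1 kcal/mol, the computed value 11.2 kcal/mol: 2.9 kcal/mol away, outside the count's margin of 1.9 kcal/mol.

Worked with the class's median, 29.3 kcal/mol less 16.6 kcal/mol comes to 12.7 kcal/mol, which lies 1.5 kcal/mol from the computed 11.2 kcal/mol, outside the class's margin of 1.1 kcal/mol; the nearer estimate is the class's.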